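`CC(=O)[N-:2]/[N+:8](C)=[N:9]/C.C[CH:7]=[CH2:3]`

I start with what is drawn. N2 carries an acetyl group and a formal negative charge. N8 carries a methyl group and a formal positive charge. N9 carries a methyl group as well, and it is joined to N8 by a double bond. On the other molecule, C7 carries a methyl group and C3 is a bare methylene end. Partner A is `C/[N:9]=[N+:8](\C)[N-:2]C(C)=O`, which bears N2, N8 and N9, and partner B is `[CH2:3]=[CH:7]C`, which bears C3 and C7.

Now I commit to the bond changes. Two bonds form: N9-C3 and N2-C7. N9-N8 drops to a single bond. C3-C7 drops to a single bond. The product as drawn has a five-membered ring. I am looking at the exo path.

What would the structures lead one to expect? The forecaster reasoned that the acetyl group pulled electron density from N2 and left it a poor nucleophile. The forecaster judged N9 the better nucleophilic end. It thought C3 the more accessible and more polarizable end of the double bond. The forecaster expected N9-C3 to lead for these reasons. N2-C7 should lag and stay noticeably longer, with an electron-poor nitrogen meeting a carbon that bears a methyl group. For the barrier, the forecaster reasoned that partner A was a reactive partner. It thought partner B only a weak donor.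

I go to the saddle point and take the distances. The optimised structure has N9-C3 at 2.07 Å and N2-C7 at 2.18 Å at the transition state. The forecast of 2.15 Å for N9-C3 is 0.08 Å longer than the calculated value and counts as a hit. On the second distance, the forecast of 2.40 Å for N2-C7 is 0.22 Å longer than the calculated value.

How far has each new bond come? I need a definition here: the bond orders are of Wiberg's kind, in the IAO basis and the charges are IAO charges, at B3LYP-D3(BJ)/def2-SVP. I read an N9-C3 bond order of 0.41 at the transition state and an N2-C7 bond order of 0.33. N9-C3 has made 41% of its change in bond order, and N2-C7 has made 35% of its change in bond order. Next, the two bonds that carry double-bond order in the drawing. I find an N9-N8 bond order of 1.33 and a C3-C7 bond order of 1.48. Regarding the pair of new bonds, the blind forecast that N9-C3 would be further along than N2-C7 at the transition state has the numbers leaning in its favour: they put N9-C3 ahead, though not by enough on every measure for a firm call.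

Where does this point lie on the path? On average the two forming bonds stand at 38% of their change in bond order at the transition state, and this is an early transition state. Along the path the bonds change in one stage.

How high is the climb? I fix the convention now: unless something else is named, an energy here is an enthalpy at M06-2X/def2-TZVP on geometries from B3LYP-D3(BJ)/def2-SVP in the gas phase, and a barrier is counted from the separated molecules. The climb comes out as a 14.3 kcal/mol barrier in enthalpy above the separated molecules at M06-2X/def2-TZVP//B3LYP-D3(BJ)/def2-SVP in the gas phase. The blind forecast of 12.0 kcal/mol for the barrier in enthalpy above the separated molecules at M06-2X/def2-TZVP//B3LYP-D3(BJ)/def2-SVP in the gas phase lies 2.3 kcal/mol under the calculated value.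

What does it cost to bend each partner into shape? The 9.7 kcal/mol of electronic energy to distort partner A, the 9.4 kcal/mol of electronic energy to distort partner B and the electronic interaction energy of -12.6 kcal/mol between them add up to the barrier of 6.5 kcal/mol in electronic energy above the separated molecules at B3LYP-D3(BJ)/def2-SVP in the gas phase. Side by side, the electronic distortion energy of partner A at B3LYP-D3(BJ)/def2-SVP in the gas phase, 9.7 kcal/mol, and that of partner B, 9.4 kcal/mol, are about the same.

Where does the step end? The ring closes with a -47.0 kcal/mol reaction energy in enthalpy between the separate, relaxed molecules of the two sides at M06-2X/def2-TZVP//B3LYP-D3(BJ)/def2-SVP in the gas phase.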